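`[NH:5]=[CH2:8].C[C:3](N)([OH:6])[CH:9]=O`

Six atoms make up the ring in which the bonds change at the saddle point: H6, N5, C8, C9, C3 and O6. The step joins `C=N` and `CC(N)(O)C=O`, and the whole change reads `[NH:5]=[CH2:8].C[C:3](N)([OH:6])[CH:9]=O>>C[C:3](N)=[O:6].O=[CH:9][CH2:8][NH2:5]`. In `[CH2:8]=[NH:5]`, a double bond links C8 and N5. In `C[C:3](N)([OH:6])[CH:9]=O`, C3 carries a methyl group, an amino group, the hydroxyl oxygen O6 with its hydrogen H6, and the formyl carbon C9. C3, C9, O6 and H6 thus stand in one molecule, while C8 and N5 stand in the other. Two bonds form: C8-C9 and N5-H6. Two bonds break: C9-C3 and H6-O6. C3-O6 rises to a double bond, and C8-N5 drops to a single bond. The formyl carbon therefore ends on C8, and H6 ends on N5. The products are `C[C:3](N)=[O:6]`, in which C3 keeps its methyl and amino groups, and `[NH2:5][CH2:8][CH:9]=O`, in which C8 links C9 to N5.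

The saddle point and the minima on both sides were optimised at B3LYP-D3(BJ)/def2-SVP in the gas phase. The levels B3LYP/def2-SVP, M06-2X/def2-TZVP and ωB97M-V/def2-TZVP are single points on those geometries. By how much does each of these levels differ from the geometry's own level? How high is the barrier at each of them? And what reaction energy does each give?

What follows is electronic energy at B3LYP-D3(BJ)/def2-SVP in the gas phase wherever nothing else is named, with each barrier counted from the separated molecules. The level that shares the basis set of the geometry's own level comes first. As computed, going from B3LYP-D3(BJ)/def2-SVP to B3LYP/def2-SVP//B3LYP-D3(BJ)/def2-SVP, in electronic energy in the gas phase, raises the barrier, counted from the separated molecules, by 5.5 kcal/mol. The two levels on the other basis set come next, one functional after the other. For the first of them, going from B3LYP-D3(BJ)/def2-SVP to M06-2X/def2-TZVP//B3LYP-D3(BJ)/def2-SVP, in electronic energy in the gas phase, raises the barrier, counted from the separated molecules, by 10.4 kcal/mol. For the second, going from B3LYP-D3(BJ)/def2-SVP to ωB97M-V/def2-TZVP//B3LYP-D3(BJ)/def2-SVP, in electronic energy in the gas phase, raises the barrier, counted from the separated molecules, by 11.7 kcal/mol.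

The barriers themselves now stand in the same order of levels. In the calculation, with the saddle point and the minima on both sides kept as optimised at B3LYP-D3(BJ)/def2-SVP, the barrier in electronic energy above the separated molecules in the gas phase comes to 32.3 kcal/mol at B3LYP-D3(BJ)/def2-SVP, 37.9 kcal/mol at B3LYP/def2-SVP, 42.8 kcal/mol at M06-2X/def2-TZVP and 44.0 kcal/mol at ωB97M-V/def2-TZVP.

The other end of the step is the pair of products. How do the two separate products stand against the two separate reactants? The calculation finds a -28.1 kcal/mol reaction energy in electronic energy between the separate, relaxed molecules of the two sides at B3LYP-D3(BJ)/def2-SVP in the gas phase. Next comes a -29.4 kcal/mol reaction energy in electronic energy between the separate, relaxed molecules of the two sides at B3LYP/def2-SVP//B3LYP-D3(BJ)/def2-SVP in the gas phase. Then stands a -25.4 kcal/mol reaction energy in electronic energy between the separate, relaxed molecules of the two sides at M06-2X/def2-TZVP//B3LYP-D3(BJ)/def2-SVP in the gas phase. The series closes with a -25.6 kcal/mol reaction energy in electronic energy between the separate, relaxed molecules of the two sides at ωB97M-V/def2-TZVP//B3LYP-D3(BJ)/def2-SVP in the gas phase.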